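`C[Si:9](C)(C)[C@H:7]1[CH:6]=[CH:4][CH:5]=[C:8]1[N+](=O)[O-]>>C[Si:9](C)(C)[C@@H:6]1[CH:7]=[C:8]([N+](=O)[O-])[CH:5]=[CH:4]1`

`C[Si:9](C)(C)[C@@H:7]1[CH:6]=[CH:4][CH:5]=[C:8]1F>>C[Si:9](C)(C)[C@H:6]1[CH:7]=[C:8](F)[CH:5]=[CH:4]1`

The two reactions drawn here belong to one class: read from left to right, each is a [1,5]-sigmatropic shift of a silyl group around a cyclopentadiene ring.

The single change between the two structures is the group on C8: the nitro member carries a nitro group there, the fluoro member a fluorine atom. Everything else is common to both. Each reactant is a five-membered carbon ring, running C7, C6, C4, C5, C8 and back to C7, with a trimethylsilyl group bound through Si9 to C7, the one ring carbon that has four single bonds. The ring holds two double bonds, C6-C4 and C5-C8. In both reactions Si9-C6 forms and Si9-C7 breaks, which places the silicon on the neighbouring ring carbon. C7-C8 rises to a double bond and C4-C5 rises to a double bond, while C6-C4 drops to a single bond, as does C5-C8. The changed group stands on neither of the two carbons that exchange the silicon: C8 is directly next to C7, the carbon that loses it, and C7 lies between C8 and C6. Each product is an isomer of its reactant, with C6 bearing the silyl group and a hydrogen, and with the group on C8 attached to the new C7-C8 double bond.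

Both media are asked on one set of geometries, optimised in the gas phase; the numbers compared are electronic energies at B3LYP-D3(BJ)/def2-SVP; the zero of both barriers is the reactant at its lowest located minimum; gaps of 1.0 kcal/mol or less are left uncalled.

The nitro member comes to a barrier of 13.6 kcal/mol in the gas phase, the fluoro member to one of 16.8 kcal/mol; between the two lies a gap of 3.2 kcal/mol, the nitro member being the lower.

In a conductor-like polarizable continuum model of acetonitrile one finds a barrier of 11.9 kcal/mol for the nitro member and of 16.2 kcal/mol for the fluoro member; the nitro member's is the lower by 4.3 kcal/mol.

Between the gas phase and the conductor-like model of acetonitrile the two barriers move by -1.7 kcal/mol (the nitro member) and -0.6 kcal/mol (the fluoro member); the gap between the two, counted as the fluoro member's barrier less the nitro member's, changes from +3.2 kcal/mol to +4.3 kcal/mol, by 1.1 kcal/mol.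

Taking the counted pairs of the class together, 132 pairs of 107 reactions, the median size of a barrier's move is 0.1 kcal/mol, that of a gap's move 0.2 kcal/mol; 0.5 kcal/mol or less holds for eight of ten gaps; where the gap is called in the gas phase, in 98 pairs, the order holds in the conductor-like model of acetonitrile in 95, turns in none and is too close to call in 3; this pair is one of those counted.

With a further pair of the class in view, the gap in the conductor-like model of acetonitrile is usually found within 0.5 kcal/mol of the gap in the gas phase; against a gap's 0.2 kcal/mol, a barrier's own median move is 0.1 kcal/mol: no more; how true the continuum model is lies outside these numbers.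

For this pair the gap's move is 1.1 kcal/mol: beyond the 0.5 kcal/mol of eight in ten; the nitro member has the lower barrier in the gas phase and in the conductor-like model of acetonitrile alike: the order holds.

How often such an estimate holds was counted on some computed cases of the class; for further cases it may hold less often.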